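Ring first. The reaction is `CC[C:1]#[N+:8][O-:4].C[N:6]=[CH2:5]>>CC[C:1]1=[N:8][O:4][CH2:5][N:6]1C`, and at the saddle point its reacting atoms form a ring of five: C1, N8, O4, C5 and N6.

As drawn, from left to right, this step is a 1,3-dipolar cycloaddition of a nitrile oxide to an imine.

I read the left side. C1 carries the ethyl group and is triple-bonded to N8. N8 carries a formal positive charge, and O4, bonded to it, a formal negative one. In the second molecule, N6 carries the methyl group and is double-bonded to the methylene end, C5. Now the right side. The formal charges are gone, and a ring of five atoms is drawn. Two bonds form: C1-N6 and O4-C5. C1-N8 is drawn triple on the left and double on the right. N6-C5 drops to a single bond. The ethyl and methyl groups stay on their atoms.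

That settles the bonds. The energies are still open. How high does the saddle point lie? How far does the number differ from level to level? What is the reaction energy at each level? I cannot read any of this off the drawing.

I fix the geometries. The saddle point and the minima on both sides were optimised at B3LYP-D3(BJ)/def2-SVP. Every other level here is a single point on those geometries. The setting, unless another is named: electronic energy, B3LYP-D3(BJ)/def2-SVP, the gas phase, with a barrier measured from the separated molecules.

I take the shifts one level at a time. I begin with the level that keeps the basis set and the B3LYP name. Set against B3LYP-D3(BJ)/def2-SVP, B3LYP/def2-SVP//B3LYP-D3(BJ)/def2-SVP raises the barrier, counted from the separated molecules, by 6.0 kcal/mol; both barriers are in electronic energy in the gas phase. Next, the basis set changes as well. Set against B3LYP-D3(BJ)/def2-SVP, B3LYP/6-31G(d)//B3LYP-D3(BJ)/def2-SVP raises the barrier, counted from the separated molecules, by 5.3 kcal/mol; both barriers are in electronic energy in the gas phase. Now I return to the original basis set under another functional name. Set against B3LYP-D3(BJ)/def2-SVP, PBE0-D3(BJ)/def2-SVP//B3LYP-D3(BJ)/def2-SVP moves the barrier, counted from the separated molecules, by 0.2 kcal/mol: the two values count as about the same; both barriers are in electronic energy in the gas phase. The last level changes both names. Set against B3LYP-D3(BJ)/def2-SVP, M06-2X/def2-TZVP//B3LYP-D3(BJ)/def2-SVP raises the barrier, counted from the separated molecules, by 6.4 kcal/mol; both barriers are in electronic energy in the gas phase.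

Now the barriers themselves, in the same order. The optimised saddle point has a 7.1 kcal/mol barrier at B3LYP-D3(BJ)/def2-SVP in the gas phase, in electronic energy, above the separated molecules. The first single point carries a 13.1 kcal/mol barrier at B3LYP/def2-SVP//B3LYP-D3(BJ)/def2-SVP in the gas phase, in electronic energy, above the separated molecules. The second carries a 12.4 kcal/mol barrier at B3LYP/6-31G(d)//B3LYP-D3(BJ)/def2-SVP in the gas phase, in electronic energy, above the separated molecules. The third gives a 7.3 kcal/mol barrier at PBE0-D3(BJ)/def2-SVP//B3LYP-D3(BJ)/def2-SVP in the gas phase, in electronic energy, above the separated molecules. The fourth gives a 13.5 kcal/mol barrier at M06-2X/def2-TZVP//B3LYP-D3(BJ)/def2-SVP in the gas phase, in electronic energy, above the separated molecules.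

I move on to the product end of the step, with the levels in the same order. The optimised minima give a -41.0 kcal/mol reaction energy at B3LYP-D3(BJ)/def2-SVP in the gas phase, in electronic energy, between the separate, relaxed molecules of the two sides. The first single point gives a -35.2 kcal/mol reaction energy at B3LYP/def2-SVP//B3LYP-D3(BJ)/def2-SVP in the gas phase, in electronic energy, between the separate, relaxed molecules of the two sides. The second has a -36.7 kcal/mol reaction energy at B3LYP/6-31G(d)//B3LYP-D3(BJ)/def2-SVP in the gas phase, in electronic energy, between the separate, relaxed molecules of the two sides. The third has a -47.7 kcal/mol reaction energy at PBE0-D3(BJ)/def2-SVP//B3LYP-D3(BJ)/def2-SVP in the gas phase, in electronic energy, between the separate, relaxed molecules of the two sides. The fourth comes to a -43.4 kcal/mol reaction energy at M06-2X/def2-TZVP//B3LYP-D3(BJ)/def2-SVP in the gas phase, in electronic energy, between the separate, relaxed molecules of the two sides.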